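`c1cc(/[CH:5]=[CH:6]\[CH2:7][N:2]=[N+:1]=[N-:3])ccn1`

For a chemist holding this azide, the bonds to make and break are these: N3-C5 has to form and N2-C7 has to break. The reaction as drawn is `c1cc(/[CH:5]=[CH:6]\[CH2:7][N:2]=[N+:1]=[N-:3])ccn1>>c1cc([C@@H:5]([N:3]=[N+:1]=[N-:2])[CH:6]=[CH2:7])ccn1`.

Read the left side along the chain. C5 carries the pyridine ring, at the ring carbon opposite the ring nitrogen, and is joined by a double bond to C6. C7 is the methylene carbon next to C6, and it holds the azide through N2. N1 is the central nitrogen of the azide and N3 its free end. On the right side the same three nitrogens hang from C5, through N3, and N2 has become the free end. On both sides the azide is drawn with a plus charge on N1 and a minus charge on its free end.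

The chain changes too: C6-C5 drops to a single bond and C7-C6 rises to a double bond, so the alkene moves along by one carbon. No hydrogen moves: C5 and C6 carry one each on both sides, and C7 carries two on both sides. C5 ends up holding a hydrogen, the ring, the vinyl group and the azide, four different groups, so it is a stereocentre in the product. Both sides hold the same atoms: nothing comes in and nothing leaves.

The step drawn here, read from left to right, is a [3,3]-sigmatropic shift of an allylic azide (Winstein rearrangement).

A practical reader now wants positions and heights. For all that comes, energies are given in electronic energy at B3LYP-D3(BJ)/def2-SVP in the gas phase, unless something else is named, and a barrier is counted from the minimum at the reactant end of the path. Likewise, by bond order is meant the Wiberg bond order in the IAO basis, by charge the IAO charge.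

The atoms to watch are N3 and C5 on the forming side, and N2 and C7 on the breaking side. In the calculation, 3% of the way along the stretch of the path in which the bonds change the electronic energy at B3LYP-D3(BJ)/def2-SVP in the gas phase lies 10.0 kcal/mol above the minimum at the reactant end of the path; N3-C5 measures 2.68 Å (bond order 0.03), N2-C7 measures 1.54 Å (0.88).

Where does the transition state lie? The transition state lies at 50% of the stretch of the path in which the bonds change.

Does that make it early, central or late? Early or late is judged here by the bond orders: on average the two forming and breaking bonds have come 51% of their way at the transition state (early under 40%, late over 60%), which makes it central; the place on the way, in per cent of the stretch, is a second measure.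

How high is that transition state? This step has a barrier in electronic energy above the minimum at the reactant end of the path at B3LYP-D3(BJ)/def2-SVP in the gas phase that comes to 26.1 kcal/mol. Right beside it stands a barrier in electronic energy above the minimum at the reactant end of the path at ωB97M-V/def2-TZVP//B3LYP-D3(BJ)/def2-SVP in the gas phase that comes to 28.7 kcal/mol.

The path has a single stage.

The bonds to read at the transition state are N3-C5 and N2-C7. 50% of the way along the stretch of the path in which the bonds change the electronic energy at B3LYP-D3(BJ)/def2-SVP in the gas phase lies 26.1 kcal/mol above the minimum at the reactant end of the path; N3-C5 measures 2.14 Å (bond order 0.34), N2-C7 measures 2.15 Å (0.33).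

At 50% of that stretch the path is not yet at its end: the energy there lies 23.0 kcal/mol above the minimum at the product end of the path. The step carries a reaction energy of 3.1 kcal/mol in electronic energy between the minima at the two ends of the path at B3LYP-D3(BJ)/def2-SVP in the gas phase.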